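Right, the drawing first: `CC[N+:7](=[CH2:4])[O-:1].C[C:6](C)=[CH:5]C(F)F>>CC[N:7]1[CH2:4][C@@H:5](C(F)F)[C:6](C)(C)[O:1]1`. C4 is a methylene end, and its only heavy neighbour is N7. N7 carries an ethyl group and O1. I mark the formal charges: plus on N7, minus on O1. Now the other partner. C6 carries two methyl groups and no hydrogen. C5 carries one hydrogen and the difluoromethyl group. Both fluorines sit on that one carbon, next to C5. So the two alkene carbons differ in what they carry.

Next I pair up the ends. C4 goes to C5. O1 goes to C6. That pairing puts the methylene end on the carbon with the difluoromethyl group, and the oxygen on the carbon with the two methyl groups.

The step drawn here, read from left to right, is a 1,3-dipolar cycloaddition of a nitrone to an alkene.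

Bond orders are Wiberg bond orders in the IAO basis. Now the bookkeeping. C4-C5 forms, a new bond. O1-C6 forms, a new bond. C4-N7 drops to a single bond. C5-C6 drops to a single bond. N7 keeps O1 as a neighbour, and the drawn product closes a ring of five atoms: N7, C4, C5, C6, O1. The formal charges are gone on the right side. C5 is a stereocentre in the drawn product.

The path I follow is the endo one, with the difluoromethyl group as the reference, and its reacting atoms form a ring of five atoms. I walk it from the reactant end. The setting, unless another is named: electronic energy, B3LYP-D3(BJ)/def2-SVP, the gas phase, with a barrier measured from the complex of the two partners.

Where does the transition state lie? The transition state comes at 47% of the stretch of the path in which the bonds change. At that point I look at C4 and C5, then at O1 and C6. At 47% of the stretch of the path in which the bonds change, the electronic energy at B3LYP-D3(BJ)/def2-SVP in the gas phase is 12.9 kcal/mol above the complex of the two partners, with C4-C5 at 2.17 Å (bond order 0.39), O1-C6 at 2.11 Å (0.33).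

How high is the climb to that point? The climb comes out as a 12.9 kcal/mol barrier above the complex of the two partners, in electronic energy at B3LYP-D3(BJ)/def2-SVP in the gas phase. Right beside it stands a 16.4 kcal/mol barrier above the complex of the two partners, in electronic energy at ωB97M-V/def2-TZVP//B3LYP-D3(BJ)/def2-SVP in the gas phase.

Is this transition state early or late? Early or late is judged here by the bond orders: on average the two forming bonds have come 38% of their way at the transition state (early under 40%, late over 60%), which makes it early; the place on the way, in per cent of the stretch, is a second measure. Along the path the bonds change in one stage.

I move on along the path and look at C4-C5 and O1-C6 again. At 97% of the stretch of the path in which the bonds change, the electronic energy at B3LYP-D3(BJ)/def2-SVP in the gas phase is 14.9 kcal/mol below the complex of the two partners, with C4-C5 at 1.60 Å (bond order 0.93), O1-C6 at 1.61 Å (0.82). At 97% of that stretch the path is not yet at its end: the energy there lies 6.6 kcal/mol above the minimum at the product end of the path. The calculation gives a -21.5 kcal/mol reaction energy between the minima at the two ends of the path, in electronic energy at B3LYP-D3(BJ)/def2-SVP in the gas phase.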